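`Cl[C:1]1=[CH:4][CH:8]=[CH:6]C1.N#C[C:2]#[CH:7]`

Two new carbon-carbon bonds have to be made: C1-C7 forms and C6-C2 forms. No bond is broken outright. The partners are the chlorinated cyclopentadiene `Cl[C:1]1=[CH:4][CH:8]=[CH:6]C1` and the cyano-substituted alkyne `N#C[C:2]#[CH:7]`. In the ring compound, C1 bears the chlorine atom and is doubly bonded to C4; C4 is singly bonded to C8, and C8 is doubly bonded to C6. A methylene group links C6 back to C1 and closes the five-membered ring. In the alkyne, C2 bears the cyano group and C7 is the terminal carbon with one hydrogen atom. The chlorine-bearing end of the diene thus meets the unsubstituted end of the alkyne, while C6 meets the carbon that holds the cyano group. The remaining changes are read off the drawn structures. C1-C4 drops to a single bond, C8-C6 drops to a single bond, and C4-C8 rises to a double bond. The triple bond between C7 and C2 appears in the product as a double bond. The product `N#C[C:2]1=[CH:7][C@:1]2(Cl)C[C@H:6]1[CH:8]=[CH:4]2` is bicyclic, with the methylene group as a bridge between C1 and C6. At the transition state the reacting atoms C1, C4, C8, C6, C2 and C7 form a ring of six atoms.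

How high is the barrier of this step? The question has an answer only once it is settled what kind of energy is meant, from where it is counted, and with which method and medium. The convention here is as follows: barriers are counted from the separated molecules; unless something else is named they are given in electronic energy, in the gas phase, at ωB97M-V/def2-TZVP//B3LYP-D3(BJ)/def2-SVP. Under this convention the saddle point shows a barrier in electronic energy above the separated molecules at ωB97M-V/def2-TZVP//B3LYP-D3(BJ)/def2-SVP in the gas phase that comes to 16.1 kcal/mol.

What do other methods give for the very same geometries? Set side by side, keeping the structures of the saddle point and of the minima on both sides as B3LYP-D3(BJ)/def2-SVP gave them, the barrier in electronic energy above the separated molecules in the gas phase is 10.8 kcal/mol at B3LYP-D3(BJ)/def2-SVP, 17.5 kcal/mol at B3LYP/6-31G(d), 16.4 kcal/mol at ωB97X-D/6-311+G(d,p), 15.2 kcal/mol at ωB97X-D/def2-SVP and 16.1 kcal/mol at ωB97M-V/def2-TZVP. Each value can also be stated as a shift against the method that supplied the geometry. In electronic energy in the gas phase, the change from B3LYP-D3(BJ)/def2-SVP to B3LYP/6-31G(d)//B3LYP-D3(BJ)/def2-SVP raises the barrier, counted from the separated molecules, by 6.6 kcal/mol. In electronic energy in the gas phase, the change from B3LYP-D3(BJ)/def2-SVP to ωB97X-D/6-311+G(d,p)//B3LYP-D3(BJ)/def2-SVP raises the barrier, counted from the separated molecules, by 5.6 kcal/mol. In electronic energy in the gas phase, the change from B3LYP-D3(BJ)/def2-SVP to ωB97X-D/def2-SVP//B3LYP-D3(BJ)/def2-SVP raises the barrier, counted from the separated molecules, by 4.4 kcal/mol.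

What does a surrounding medium do to the barrier? For acetonitrile, going from the gas phase to a conductor-like polarizable continuum model of acetonitrile at B3LYP-D3(BJ)/def2-SVP, in electronic energy, moves the barrier, counted from the separated molecules, by 0.0 kcal/mol, which counts as about the same. With the second model of that solvent, going from the gas phase to the SMD (solvation model based on density) continuum model of acetonitrile at B3LYP-D3(BJ)/def2-SVP, in electronic energy, moves the barrier, counted from the separated molecules, by 0.0 kcal/mol, which counts as about the same. For toluene, going from the gas phase to a conductor-like polarizable continuum model of toluene at B3LYP-D3(BJ)/def2-SVP, in electronic energy, moves the barrier, counted from the separated molecules, by 0.0 kcal/mol, which counts as about the same. Finally, going from the gas phase to the SMD (solvation model based on density) continuum model of toluene at B3LYP-D3(BJ)/def2-SVP, in electronic energy, moves the barrier, counted from the separated molecules, by 0.4 kcal/mol, which counts as about the same.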